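Picture what the forecaster had in front of it: two drawn molecules, the four bonds that change, and the question of how high the barrier is. It had no geometry and no energy of any kind. Here are the two molecules: partner A is `[H]/N=[CH:5]\C`, which bears H5 and C5, and partner B is `[H]/N=[C:2](/C)[NH2:8]`, which bears C2 and N8. Read the drawing with me. C5 carries H5, a methyl group and the imine nitrogen. C2 carries the amino nitrogen N8, a methyl group and its own imine nitrogen. On the product side C2-C5 is a new bond and N8-H5 is a new bond, while C5-H5 breaks and C2-N8 breaks, so ammonia leaves and a diimine remains. The reacting atoms C2, N8, H5 and C5 close a ring of four atoms at the transition state.

How did the reasoning go from there? The forecaster pictured all four changes happening in one cyclic arrangement. It reasoned that the hydrogen would have to travel along a bent path across that small ring. The forecaster argued that the lone pair on the amino nitrogen would be pulled out of conjugation with the amidine carbon as that bond stretches. It thought that the new carbon-carbon bond would profit from conjugation only near the end. From these costs it expected a high barrier. The forecaster judged that the two sides should lie close in energy, so it expected a transition state midway between them. For the geometry it expected the bond from the amidine carbon to the amino nitrogen to be stretched a long way. The hydrogen should sit roughly shared between carbon and nitrogen, in the forecaster's view, with its bond to carbon elongated.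

Now to the optimised structure. Where is the hydrogen? The saddle point has a C5-H5 distance of 1.74 Å at the transition state, against a C5-H5 distance of 1.10 Å at the reactant end of the path. The blind forecast of 1.35 Å for C5-H5 at the transition state was 0.39 Å too short. And the leaving nitrogen? Here the calculation finds a C2-N8 distance of 1.58 Å, and the starting value is a C2-N8 distance of 1.39 Å at the reactant end of the path. On this second length, the blind forecast of 1.95 Å for C2-N8 at the transition state was 0.37 Å too long.

How far has each bond come? A word on definitions: the charges are IAO charges and the bond orders are of Wiberg's kind, in the IAO basis, at B3LYP-D3(BJ)/def2-SVP. For the two bonds to hydrogen, C5-H5 stands at 81% of its change in bond order at the transition state, and N8-H5 stands at 70% of its change in bond order. For the two bonds at C2, C2-N8 stands at 32% of its change in bond order, and C2-C5 stands at 29% of its change in bond order. Over the whole ring, on average the four forming and breaking bonds stand at 53% of their change in bond order. As for where the saddle point lies, the blind forecast that the transition state would be central holds: the transition state is central.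

That leaves the energy. The convention for it: the level is ωB97M-V/def2-TZVP//B3LYP-D3(BJ)/def2-SVP in the gas phase and the energies are given in electronic energy, unless something else is named; a barrier is counted from the separated molecules. What does the climb come to? The computed result is a barrier of 78.3 kcal/mol in electronic energy above the separated molecules at ωB97M-V/def2-TZVP//B3LYP-D3(BJ)/def2-SVP in the gas phase. The blind forecast of 58.0 kcal/mol for the barrier in electronic energy above the separated molecules at ωB97M-V/def2-TZVP//B3LYP-D3(BJ)/def2-SVP in the gas phase was 20.3 kcal/mol too low.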